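On seeing `CN(C)/[CH:7]=[CH:6]/[CH:9]=[CH:4]/COC[CH:2]=[CH2:3]>>CN(C)[C@@H:7]1[CH2:3][C@@H:2]2COC[C@@H:4]2[CH:9]=[CH:6]1`, the forecaster thought first of the dimethylamino group on C7. That group should make the diene strongly electron rich, and the largest share of the extra density should sit on C4.

The step drawn here, read from left to right, is an intramolecular Diels-Alder reaction.

What has to be known before anything else is what the drawing itself demands. Two bonds form, C4-C2 and C7-C3. C2-C3, C4-C9 and C6-C7 each drop to a single bond, and C9-C6 rises to a double bond. The chain runs C7, C6, C9, C4, and a tether of three atoms, two methylene groups around an ether oxygen, joins C4 to C2. The product carries a five-membered ring fused to a six-membered ring.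

How long should the two new bonds be at the saddle point? The forecaster reasoned that the unactivated alkene would be only weakly polarized, and that the tether would force C4 and C2 into proximity. Both effects should push the same way, with C4-C2 expected to be the shorter bond and C7-C3 expected to stay clearly longer.

How high should the climb be? An unactivated alkene should offer no electronic help, so that help would have to come from the amino diene alone. The forecaster reasoned that the tether would remove much of the entropic penalty of an intermolecular reaction. The forecaster judged the barrier by weighing the alkene against the donor diene and the intramolecular advantage.

And where on the path should the saddle point stand? The forecaster expected a strongly exergonic step, since two pi bonds would be traded for two sigma bonds. With both forming bonds still long, the transition state should sit on the early side.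

Now the calculation, and the structure comes before any energy. Is the saddle point a genuine one? The optimised structure has a single imaginary frequency of 492i cm-1, and of the stretching of the two forming bonds in the imaginary mode, C4-C2 makes up 53%. Its ring fusion is cis.

Take C4-C2 next: the optimised saddle point carries C4-C2 measuring 2.12 Å at the transition state. The forecast of 2.10 Å for C4-C2 proved 0.02 Å too short, which counts as a hit. The other forming bond is C7-C3, and the same structure carries C7-C3 measuring 2.27 Å. The forecast of 2.45 Å for C7-C3 proved 0.18 Å too long. For scale, the path ends with C4-C2 measuring 1.54 Å at the product end of the path and C7-C3 measuring 1.54 Å.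

Lengths need a companion measure of the bonding: charges are IAO charges and bond orders are Wiberg bond orders in the IAO basis, at B3LYP-D3(BJ)/def2-SVP. What does the old framework look like at the saddle point? The calculation assigns a bond order of 1.47 for C9-C6 at the transition state, a bond order of 1.38 for C4-C9 and a bond order of 1.33 for C6-C7. The alkene carries a bond order of 1.46 for C2-C3. For the forming bonds it assigns a bond order of 0.42 for C4-C2 and a bond order of 0.35 for C7-C3. On average the two forming bonds stand at 39% of their change in bond order. The blind forecast that the transition state would be early holds: the saddle point is early. Along the path the bonds change in one stage.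

That leaves the energies. The level is PBE0-D3(BJ)/def2-TZVP//B3LYP-D3(BJ)/def2-SVP in the gas phase, the energies are given in free energy (harmonic, 1 atm) and a barrier is counted from the minimum at the reactant end of the path, unless something else is named. What does the whole step amount to? The calculation arrives at a reaction energy of -29.5 kcal/mol in free energy (harmonic, 1 atm) between the minima at the two ends of the path at PBE0-D3(BJ)/def2-TZVP//B3LYP-D3(BJ)/def2-SVP in the gas phase. And how much does the climb depend on the method? In the calculation, level after level on the same structures (the saddle point and the minima on both sides, from B3LYP-D3(BJ)/def2-SVP), the barrier in free energy (harmonic, 1 atm) above the minimum at the reactant end of the path in the gas phase reads 22.6 kcal/mol at B3LYP-D3(BJ)/def2-SVP, 22.3 kcal/mol at B3LYP-D3(BJ)/6-31G(d), 24.7 kcal/mol at B3LYP-D3(BJ)/def2-TZVP, 26.8 kcal/mol at ωB97X-D/6-311+G(d,p) and 20.8 kcal/mol at PBE0-D3(BJ)/def2-TZVP. The blind forecast of 25.0 kcal/mol for the barrier in free energy (harmonic, 1 atm) above the minimum at the reactant end of the path at PBE0-D3(BJ)/def2-TZVP//B3LYP-D3(BJ)/def2-SVP in the gas phase proved 4.2 kcal/mol too high.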